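The forecaster saw the drawn structures, the list of bonds that change, the level of theory and the medium; it saw no energy, no distance and no bond order. The reaction is `C=C(O)[CH2:1][O:6][CH:7](N)[CH2:9]C>>[H]/[O+]=C(/[CH2-])[CH-:1][O:6][CH:7]=[NH2+].C[CH3:9]`. In the reactant `C=C(O)[CH2:1][O:6][CH:7](N)[CH2:9]C`, C1 is a methylene carbon that carries H1 and sits between an enol carbon and the ether oxygen O6. O6 is bonded to C7, which bears an amino group and the ethyl group that begins at C9. On the product side there are two molecules. One is ethane, `C[CH3:9]`, in which C9 holds the former H1. The other is `[H]/[O+]=C(/[CH2-])[CH-:1][O:6][CH:7]=[NH2+]`, drawn with four formal charges: two positive, on the enol oxygen and on the nitrogen, and two negative, on C1 and on the terminal methylene carbon. Between the two sides C1-H1 breaks, C7-C9 breaks and C9-H1 forms. The reacting atoms C1, H1, C9, C7 and O6 make up a ring of five atoms at the saddle point.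

The forecaster reasoned that the charge-separated product would find scant stabilisation in the gas phase and should therefore stand very high above the reactant. It reasoned that a hydrogen shift coupled to the cleavage of an unactivated carbon-carbon bond would have no cheap arrangement. In the forecaster's view the amino group on C7 and the ether oxygen beside C1 could help somewhat, but it thought that neither would offset the cost of separating the charges. A very high barrier was therefore expected. The forecaster pictured H1 bridging C1 and C9, with C1-H1 expected to be stretched toward a bridging value. It expected C7-C9 to be strongly elongated, with the greater part of its bonding gone. From the energy expected for the product, the forecaster concluded that the transition state would be late and product-like.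

The geometry comes next. The calculation gives 1.38 Å for C9-H1 and 1.41 Å for C1-H1 and 2.49 Å for C7-C9 at the transition state. For what follows, by bond order is meant the Wiberg bond order in the IAO basis, by charge the IAO charge, at B3LYP-D3(BJ)/def2-SVP on the data set's geometries. The calculation gives the hydrogen a C1-H1 bond order of 0.46 at the transition state and a C9-H1 bond order of 0.49. On the two bonds to H1: at the transition state, C1-H1 and C9-H1 are about equally far along. The carbon-carbon bond has a C7-C9 bond order of 0.28 at the transition state, and C7-C9 has made 72% of its change in bond order. The neighbouring bond to the ether oxygen shows a C7-O6 bond order of 1.21. Over the whole set, the three forming and breaking bonds have made 58% of their change in bond order on average, and the calculation gives a synchronicity of 0.88 at the transition state. The charges are -0.44 e on C9 at the transition state and 0.21 e on C7, with 0.15 e on H1.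

Now the energies. By convention, energies are given in electronic energy at B3LYP-D3/TZVP in the gas phase, unless something else is named, and a barrier is counted from the reactant as the data set optimised it on its own. The energies are the RGD1 data set's own, at B3LYP-D3/TZVP; the set assigned the saddle point to this reaction with a trained classifier and reports no path followed from it at a DFT level; bond orders and charges are ours, at B3LYP-D3(BJ)/def2-SVP on the data set's geometries. The calculation gives a barrier in electronic energy at B3LYP-D3/TZVP in the gas phase (above the reactant as the data set optimised it on its own) that comes to 85.5 kcal/mol. For the two sides it gives a 58.3 kcal/mol reaction energy in electronic energy at B3LYP-D3/TZVP in the gas phase (between the molecules of the two sides, each as the data set optimised it on its own). The back reaction has a 27.1 kcal/mol reverse barrier in electronic energy at B3LYP-D3/TZVP in the gas phase (above the separate products, each as the data set optimised it on its own).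

The verdicts follow item by item. On the barrier: the blind forecast of 95.0 kcal/mol for the barrier in electronic energy at B3LYP-D3/TZVP in the gas phase (above the reactant as the data set optimised it on its own) lies 9.5 kcal/mol over the calculated value. On the bond from C1 to the hydrogen: the blind forecast of 1.55 Å for C1-H1 at the transition state is 0.14 Å longer than the calculated value and counts as a hit. On the carbon-carbon bond: the forecast of 2.35 Å for C7-C9 is 0.14 Å shorter than the calculated value and counts as a hit. On the position of the saddle point: the blind forecast that the transition state would be late does not hold: the transition state is central.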